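Bonds to account for in `O=C[C:7]([O:3][CH2:6][C:8]#[CH:9])=[CH2:2]>>O=C[C:7](=[O:3])[CH2:2][CH:9]=[C:8]=[CH2:6]`: C2-C9 has to be made and O3-C6 has to be broken. The step drawn here, read from left to right, is a propargyl Claisen-type [3,3]-sigmatropic rearrangement to an allene. The reactant is an ether: O3 joins C7 to C6. As drawn, C7 is doubly bonded to C2, a terminal methylene carbon, and carries a formyl group as its third substituent. C6 is a methylene carbon linking O3 to the alkyne carbon C8, and the alkyne ends in C9, which carries one hydrogen. The product has two adjacent carbonyl groups, the formyl group and a ketone at C7, and an allene made of C9, C8 and C6. C2 is a methylene carbon between C7 and C9, and C6 is the terminal methylene carbon of the allene. C7-O3 rises to a double bond and C2-C7 drops to a single bond. C6-C8 rises to a double bond, and C8-C9, triple in the reactant, is double in the product. The comparison is of electronic energies in the gas phase; the geometries come from B3LYP-D3(BJ)/def2-SVP and stay the same at both levels; a reaction energy is the difference between the reactant and the product, each at its lowest located minimum. The reaction energy of this step is -22.2 kcal/mol at B3LYP/def2-SVP, -21.8 kcal/mol at B3LYP-D3(BJ)/def2-SVP, a shift of +0.4 kcal/mol. In this class, with 197 steps counted, the shift has its median at -1.7 kcal/mol; -3.2 kcal/mol to -0.1 kcal/mol holds eight of ten; this step, one of those counted, lies over that span. On a further step of the class, the estimate of the reaction energy at B3LYP-D3(BJ)/def2-SVP is the value at B3LYP/def2-SVP less 1.7 kcal/mol; the margin is 1.6 kcal/mol, that span's farthest reach from its median; the margin tells how well the one level can stand in for the other in this class, not how accurate either is. For this step the rule yields -22.2 kcal/mol less 1.7 kcal/mol, that is -23.9 kcal/mol, against -21.8 kcal/mol at B3LYP-D3(BJ)/def2-SVP, a gap of 2.1 kcal/mol, outside the margin.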